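The ring of atoms in which the bonds change can be read from `C[C:3]1=[CH:9][CH:2]=[CH:6]CC1.COC(=O)[C:7]#[C:1]C>>COC(=O)[C:7]1=[C:1](C)[C@:3]2(C)CC[C@H:6]1[CH:2]=[CH:9]2`: six atoms, namely C3, C9, C2 and C6 of the diene with C1 and C7 of the alkyne. C3 carries a methyl group, and a bridge of two methylene groups links it to C6. C7 carries the ester group and C1 a methyl group.

Which bonds change? Two bonds form, C3-C1 and C6-C7. C3-C9 and C2-C6 drop to a single bond, and C9-C2 rises to a double bond. C1-C7, a triple bond in the alkyne, is a double bond in the product. The step drawn here, read from left to right, is a Diels-Alder reaction with an alkyne as the dienophile. Turning an acyl group about its bond to the alkyne carbon can give more than one saddle point, and this record holds one, so its barrier is not shown to be the lowest; in a check of twelve reactions of ester and ketone alkynes (b3lyp-d3bj with def2-svp, three starts each, one group turned) two or three were found, the next about as high as the lowest on ten.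

How high is the barrier of this step? Is it one number or several, and what does each one count?

Take the bare electronic energy to begin with. The setting, unless another is named: electronic energy, ωB97M-V/def2-TZVP//B3LYP-D3(BJ)/def2-SVP, the gas phase, with a barrier measured from the separated molecules. The step carries a barrier that comes to 22.0 kcal/mol in electronic energy above the separated molecules at ωB97M-V/def2-TZVP//B3LYP-D3(BJ)/def2-SVP in the gas phase.

What happens once the vibrations enter? With zero-point energy, the calculation arrives at a barrier that comes to 23.4 kcal/mol in electronic energy with zero-point energy above the separated molecules at ωB97M-V/def2-TZVP//B3LYP-D3(BJ)/def2-SVP in the gas phase. Enthalpy is the next kind, and here the step has a barrier that comes to 22.8 kcal/mol in enthalpy above the separated molecules at ωB97M-V/def2-TZVP//B3LYP-D3(BJ)/def2-SVP in the gas phase.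

And free energy? The harmonic treatment comes to a barrier that comes to 37.1 kcal/mol in free energy (harmonic, 1 atm) above the separated molecules at ωB97M-V/def2-TZVP//B3LYP-D3(BJ)/def2-SVP in the gas phase.

What do the soft vibrations contribute? The treatment of low modes after Grimme gives each vibration an entropy between that of a harmonic oscillator and that of a free rotor, closer to the rotor the softer the vibration, while zero-point energy and enthalpy stay harmonic. With this treatment the step has a barrier that comes to 37.6 kcal/mol in free energy (low modes after Grimme, 1 atm) above the separated molecules at ωB97M-V/def2-TZVP//B3LYP-D3(BJ)/def2-SVP in the gas phase.

What does the standard state change? The harmonic treatment now arrives at a barrier that comes to 35.2 kcal/mol in free energy (harmonic, 1 M) above the separated molecules at ωB97M-V/def2-TZVP//B3LYP-D3(BJ)/def2-SVP in the gas phase. The treatment after Grimme arrives at a barrier that comes to 35.7 kcal/mol in free energy (low modes after Grimme, 1 M) above the separated molecules at ωB97M-V/def2-TZVP//B3LYP-D3(BJ)/def2-SVP in the gas phase.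

From where is the barrier counted? Every count so far has started from the separated molecules. The two partners can also meet in a complex, and a count can start from that minimum at the reactant end of the path. The bare electronic energy now gives a barrier that comes to 27.1 kcal/mol in electronic energy above the complex of the two partners at ωB97M-V/def2-TZVP//B3LYP-D3(BJ)/def2-SVP in the gas phase. The harmonic treatment of free energy gives a barrier that comes to 31.7 kcal/mol in free energy (harmonic, 1 atm) above the complex of the two partners at ωB97M-V/def2-TZVP//B3LYP-D3(BJ)/def2-SVP in the gas phase. The treatment after Grimme gives a barrier that comes to 30.0 kcal/mol in free energy (low modes after Grimme, 1 atm) above the complex of the two partners at ωB97M-V/def2-TZVP//B3LYP-D3(BJ)/def2-SVP in the gas phase.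

How far apart do the two zeros lie? Counted from the complex of the two partners the barrier in electronic energy at B3LYP-D3(BJ)/def2-SVP in the gas phase is 7.1 kcal/mol higher than counted from the separated molecules. Keep basis-set superposition in mind: with a double-zeta basis, partners that sit close use each other's basis functions, so the complex and the saddle point both come out a few kcal/mol too low relative to the separated molecules.

Where does the step lead? The path ends with a -45.8 kcal/mol reaction energy in electronic energy between the minima at the two ends of the path at B3LYP-D3(BJ)/def2-SVP in the gas phase. The step shows a -47.7 kcal/mol reaction energy in electronic energy between the minima at the two ends of the path at ωB97M-V/def2-TZVP//B3LYP-D3(BJ)/def2-SVP in the gas phase.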